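Question: for the addition `[CH2:6]=[N+:7]=[N-:9].CC(=O)O[C:5]1=[CH:4]CCC1>>CC(=O)O[C@@:5]12CCC[C@@H:4]1[N:9]=[N:7][CH2:6]2`, what did a forecaster who saw only the structures say about the barrier, the lengths of the two new bonds and the position of the transition state, and what does the calculation give for each?

The forecaster thought at once of a cycloaddition in which the three-atom unit adds across the ring double bond in one transition state. As drawn, C6-C5 forms and N9-C4 forms, and the reacting atoms make a ring of five atoms at the transition state. The product carries a new five-membered ring fused to the old carbocycle, with the acetate group still on C5.

On the barrier, the forecaster reasoned that the three-atom partner would react fastest with alkenes that lack electrons. It thought that the oxygen on C5 should feed electrons into the double bond, so the leading orbital interaction would run from the filled orbital of the alkene to the empty orbital of the other partner. The forecaster judged that neither partner would be strongly polarised toward the other. It also argued that C5 bears no hydrogen and that two ring carbons would have to pyramidalise. The forecaster concluded that the barrier should lie noticeably above that of the same addition to a bare alkene.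

On the lengths, the forecaster assumed that carbon-carbon bond formation would run in front of carbon-nitrogen bond formation. It thought that some positive character on C5 could draw in C6. The forecaster reasoned that the orbital match would speak for the nitrogen end, so the difference between the two lengths should stay small. It expected C6-C5 to be the somewhat shorter of the two.

On the position, the forecaster reasoned that two sigma bonds would be won for one pi bond and the delocalisation of the three-atom unit. It expected a strong release of energy, so the transition state should come early, and both new bonds should still be long there.

Now the calculation. For the names, partner A is `[CH2:6]=[N+:7]=[N-:9]`, which bears C6, N7 and N9, and partner B is `CC(=O)O[C:5]1=[CH:4]CCC1`, which bears C4 and C5. The geometry comes before the energies. The optimised saddle point has C6-C5 at 2.26 Å at the transition state. For this carbon-carbon contact, the forecast of 2.30 Å for C6-C5 was 0.04 Å too long, which counts as a hit. The other contact of the ring appears with N9-C4 at 2.30 Å. The forecast of 2.45 Å for N9-C4 was 0.15 Å too long, which counts as a hit. For scale, the finished ring has C6-C5 at 1.54 Å at the product end of the path and N9-C4 at 1.48 Å.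

How far have the bonds come at the saddle point? A convention is needed here: by bond order is meant the Wiberg bond order in the IAO basis, by charge the IAO charge, at B3LYP-D3(BJ)/def2-SVP. On that measure, C6-C5 stands at 34% of its change in bond order at the transition state, and N9-C4 stands at 29% of its change in bond order. The bonds inside the two partners are characterised by a C5-C4 bond order of 1.51 and a C6-N7 bond order of 1.30. Over the two new bonds, the two forming bonds have made 32% of their change in bond order on average. As to where on the path the saddle point lies, the blind forecast that the transition state would be early holds: the saddle point is early.

The orbitals of the separate partners can be set side by side: the gap from the HOMO of partner A to the LUMO of partner B at B3LYP-D3(BJ)/def2-SVP, 6.0 eV, is larger than the gap from the HOMO of partner B to the LUMO of partner A at B3LYP-D3(BJ)/def2-SVP, 5.1 eV. On the flow of charge between the two, partner A has given up 0.07 e of charge at the transition state.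

The energies come next, and their convention is this: energies are given in electronic energy at ωB97M-V/def2-TZVP//B3LYP-D3(BJ)/def2-SVP in the gas phase, unless something else is named, and a barrier is counted from the separated molecules. The whole step has a reaction energy of -43.1 kcal/mol in electronic energy between the separate, relaxed molecules of the two sides at ωB97M-V/def2-TZVP//B3LYP-D3(BJ)/def2-SVP in the gas phase. The climb can be split into distortion and interaction: the 18.8 kcal/mol of electronic energy to distort partner A, the 9.9 kcal/mol of electronic energy to distort partner B and the electronic interaction energy of -15.7 kcal/mol between them add up to the barrier of 13.0 kcal/mol in electronic energy above the separated molecules at B3LYP-D3(BJ)/def2-SVP in the gas phase. Of the two costs, the electronic distortion energy of partner B at B3LYP-D3(BJ)/def2-SVP in the gas phase, 9.9 kcal/mol, is smaller than that of partner A, 18.8 kcal/mol. A continuum around the molecules was also tried: going from the gas phase to the SMD (solvation model based on density) continuum model of acetonitrile at B3LYP-D3(BJ)/def2-SVP, in electronic energy, moves the barrier, counted from the separated molecules, by 0.1 kcal/mol, which counts as about the same. At the reference level the calculation arrives at a barrier of 16.4 kcal/mol in electronic energy above the separated molecules at ωB97M-V/def2-TZVP//B3LYP-D3(BJ)/def2-SVP in the gas phase. Set against that value, the blind forecast of 20.0 kcal/mol for the barrier in electronic energy above the separated molecules at ωB97M-V/def2-TZVP//B3LYP-D3(BJ)/def2-SVP in the gas phase was 3.6 kcal/mol too high.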